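`C[CH:11]1C[C:8]1(N)[CH2:12][C:7](=O)O>>C[CH:11](C[C:8](N)=[CH2:12])[C:7](=O)O` is the first reaction and `C1C[CH:2]([NH2:6])[NH:1][C:10]1=[CH2:14]>>[H]/[N:6]=[CH:2]/CC/[C:10]([CH3:14])=[N:1]/[H]` is the second reaction. Between the shift of a carboxyl group that opens a cyclopropane and the shift of a hydrogen from nitrogen to carbon that opens a five-membered ring, which has the higher barrier in electronic energy, and what becomes of the gap between the two when I go on to the free energy?

I start with the first reaction. I read the reactant, `C[CH:11]1C[C:8]1(N)[CH2:12][C:7](=O)O`. It is a cyclopropane. The ring has three carbons: C11, an unlabelled methylene, and C8. C11 bears a methyl group and one hydrogen. C8 bears an amino group and a side chain. The side chain is the methylene C12 and, on it, the carboxyl carbon C7. C7 carries the carbonyl oxygen and the hydroxyl group. I commit to that picture: an amino acid built on a three-membered ring.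

Now the changes. C8-C11 breaks, and the three-membered ring is open. C12-C7 breaks, and the carboxyl group leaves its methylene. C11-C7 forms, and the carboxyl group has a new place on the carbon with the methyl group. C8-C12 rises to a double bond. I count: two bonds break, one forms. The reacting atoms C7, C11, C8 and C12 form a ring of four atoms at the saddle point. Every one of them is a carbon. I check the product, `C[CH:11](C[C:8](N)=[CH2:12])[C:7](=O)O`. It is an open chain. C11 now bears the methyl group, the carboxyl group and its hydrogen. The unlabelled methylene links C11 to C8. C8 keeps the amino group and holds the terminal methylene C12. New at the end: a carbon-carbon double bond next to nitrogen, and a carboxyl group on a branched carbon. Gone: the cyclopropane.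

On to the second reaction. The reactant is `C1C[CH:2]([NH2:6])[NH:1][C:10]1=[CH2:14]`. I see a five-membered ring: N1, C2, two unlabelled methylenes, C10. N1 is a ring nitrogen with one hydrogen. C2 is bonded to two nitrogens, N1 in the ring and N6 outside it. N6 is an amino group, and H6 is one of its hydrogens. C10 bears the methylene C14 through a double bond outside the ring.

The changes, one by one. N6-H6 breaks. C14-H6 forms. The hydrogen goes from nitrogen to carbon. C2-N1 breaks, and the ring is open. C2-N6 rises to a double bond. C10-N1 rises to a double bond. C14-C10 drops to a single bond. Again two bonds break and one forms. The reacting atoms H6, N6, C2, N1, C10 and C14 form a ring of six atoms at the saddle point. The product is `[H]/[N:6]=[CH:2]/CC/[C:10]([CH3:14])=[N:1]/[H]`. It is an open chain. C2 stands at one end, doubly bonded to N6. C10 is doubly bonded to N1 and carries a methyl group made of C14 and the former H6. The two methylenes link C2 and C10. New: two carbon-nitrogen double bonds and a methyl group. Gone: the ring, the amino group, the carbon-carbon double bond.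

I tally the hydrogens too. In the cyclopropane: three on the methyl group, one on C11, two on the ring methylene, two on C12, two on the amino nitrogen, one on the hydroxyl oxygen. In the five-membered ring: two on C14, four on the two ring methylenes, one on C2, two on N6, one on N1.

Where are they alike? Each starts as a ring compound with an amino group and ends as an open chain. Each gives up a ring bond. Each hands one group across to a carbon. Where do they part? A three-membered ring here, a five-membered ring there. A carbon-carbon ring bond here, a carbon-nitrogen ring bond there. A carboxyl group travels in one, a hydrogen in the other. Oxygen is present in one molecule alone. Four atoms in the ring at the saddle point against six.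

Sorting the two by what moves: in the second reaction a hydrogen is among the atoms whose bonds form or break, in the first reaction none is; both start from one molecule and end as one.

The level is ωB97M-V/def2-TZVP on geometries from B3LYP-D3(BJ)/def2-SVP in the gas phase throughout; each barrier is counted from the minimum at the reactant end of the path. Zero-point and thermal terms come from a frequency calculation at B3LYP-D3(BJ)/def2-SVP, at 298.15 K. The barrier of the first reaction, kind by kind, in kcal/mol: 52.3 (electronic energy), 50.4 (with zero-point energy), 50.1 (enthalpy), 51.4 (free energy, harmonic, 1 atm), 51.1 (free energy, low modes after Grimme, 1 M). The second reaction's barrier in kcal/mol: electronic energy 50.2; with zero-point energy 46.4; enthalpy 46.0; free energy (harmonic, 1 atm) 47.0; free energy (low modes after Grimme, 1 M) 46.8. From 1 atm to 1 M neither free-energy barrier moves: in each reaction one species becomes one saddle point. The low modes' treatment after Grimme moves the first reaction's barrier by about -0.4 and the second's by about -0.2 kcal/mol in the last step, apart from the standard state.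

Carboxyl shift against hydrogen shift: in electronic energy the first reaction's barrier is the higher by 2.1 kcal/mol, in free energy (low modes after Grimme, 1 M) by 4.3 kcal/mol: the gap has grown by 2.2 kcal/mol. Next the hydrogen transfer beside the carbon transfer: adding zero-point energy moves the second reaction's barrier by -3.8 and the first reaction's by -1.9 kcal/mol: the second reaction's step is the lower by 1.9 kcal/mol. Counting bonds to hydrogen off the two drawings, I find that the first reaction has eleven modes above 2,500 cm-1 in the reactant and eleven at the saddle point; the second has ten and nine; in both the first count equals the number of bonds to hydrogen atoms. Hydrogen stretches on one side, the rest on the other: of the two zero-point steps the modes above 2,500 cm-1 give -0.3 in the first reaction and -5.3 kcal/mol in the second, 5.0 kcal/mol apart, the lower in the second reaction; all other modes together give -1.6 in the first and +1.5 kcal/mol in the second. As in 79 of 100 pairs of this kind, the reaction with a hydrogen among the atoms whose bonds form or break has the lower zero-point step. The modes above 2,500 cm-1 are the stretches of the bonds to hydrogen; in the second reaction the hydrogen whose bond breaks has no such stretch at the saddle point, and that stretch's zero-point energy comes off the barrier. The carboxyl shift has a family of its own to stand in: the first reaction's zero-point step, -1.9 kcal/mol, lies between the first and the last tenth of the 2,894 reactions from one molecule with no hydrogen among the atoms whose bonds form or break, whose changing bonds close a ring of four: median -1.9, first and last tenth -3.3 and -0.8 kcal/mol. For the hydrogen that goes from nitrogen to carbon, the second reaction's zero-point step, -3.8 kcal/mol, lies between the first and the last tenth of the 268 reactions from one molecule, where a hydrogen goes from nitrogen to carbon: median -3.8, first and last tenth -5.5 and -2.9 kcal/mol.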